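`C[C:4](=[O:8])[N:7](C)[SiH2:6]c1ccc(Br)cc1`

A: Start with the groups. C4 bears a methyl group and a double bond to O8. N7 bears a methyl group and Si6, and Si6 bears two hydrogens and an aryl ring with bromine para to Si6. O8 has C4 as its one neighbour.

B: And the step as drawn?

A: It runs `C[C:4](=[O:8])[N:7](C)[SiH2:6]c1ccc(Br)cc1>>C/[C:4]([O:8][SiH2:6]c1ccc(Br)cc1)=[N:7]\C`.

A: As drawn, from left to right, this step is a 1,3-shift of a silyl group from nitrogen to oxygen.

B: What changes in the bonding?

A: Si6-O8 forms and Si6-N7 breaks. N7-C4 rises to a double bond and C4-O8 drops to a single bond. In the drawn product O8 carries Si6, and N7 carries C4 and its methyl group.

B: What would the structures alone lead one to expect?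

A: The forecaster pictured a cyclic arrangement with Si6 bonded to N7 and O8 at once. It reasoned that silicon readily expands its coordination. It expected a single stage through one transition state. The forecaster argued that the lone pair on O8 would engage Si6 early, so Si6-O8 would change before Si6-N7. It expected a central transition state with both partial bonds present to a comparable degree. The forecaster also guessed a figure for the barrier, and it thought that hypercoordinate silicon would ease that barrier. The bromine on the ring should make silicon slightly more electrophilic, and that should lower the barrier a little.

B: On what footing do the numbers stand?

A: The level is B3LYP-D3(BJ)/def2-SVP in the gas phase, the energies are given in electronic energy and a barrier is counted from the minimum at the reactant end of the path, unless something else is named. By bond order is meant the Wiberg bond order in the IAO basis, by charge the IAO charge.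

B: What do Si6-O8 and Si6-N7 show at the opening of the stretch?

A: In the calculation, at 1% of the stretch of the path in which the bonds change, the electronic energy at B3LYP-D3(BJ)/def2-SVP in the gas phase is 4.4 kcal/mol above the minimum at the reactant end of the path, with Si6-O8 at 2.51 Å (bond order 0.10), Si6-N7 at 1.81 Å (0.74).

B: Where does the transition state lie?

A: The transition state is reached at 51% of the stretch of the path in which the bonds change.

B: And Si6-O8 and Si6-N7 at that point?

A: At 51% of the stretch of the path in which the bonds change, the electronic energy at B3LYP-D3(BJ)/def2-SVP in the gas phase is 14.2 kcal/mol above the minimum at the reactant end of the path, with Si6-O8 at 1.91 Å (bond order 0.47), Si6-N7 at 2.04 Å (0.44).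

B: How far has the change in those two bonds gone?

A: The blind forecast that the transition state would be central holds: at the transition state the two forming and breaking bonds stand, on average, at 55% of their change in bond order; under 40% counts as early and over 60% as late, so it is central; the per cent of the stretch measures something else, the place on the way.

B: Do Si6-O8 and Si6-N7 change together or one after the other?

A: The blind forecast that Si6-O8 would change before Si6-N7 along the path stays open: the calculation does not settle it.

B: How many stages does the path have?

A: The forecast that the path would run in one stage holds: the path runs in one stage.

B: Now the height of the climb.

A: The calculation gives an 11.8 kcal/mol barrier at ωB97M-V/def2-TZVP//B3LYP-D3(BJ)/def2-SVP in the gas phase, in electronic energy, above the minimum at the reactant end of the path. Beside it stands a 14.2 kcal/mol barrier at B3LYP-D3(BJ)/def2-SVP in the gas phase, in electronic energy, above the minimum at the reactant end of the path. The blind forecast of 24.0 kcal/mol for the barrier in electronic energy above the minimum at the reactant end of the path at B3LYP-D3(BJ)/def2-SVP in the gas phase was 9.8 kcal/mol too high.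

B: And past the transition state?

A: The path goes on beyond the point at 51% of the stretch of the path in which the bonds change: the energy there is still 8.6 kcal/mol above the minimum at the product end of the path. The step has a reaction energy of 5.6 kcal/mol at B3LYP-D3(BJ)/def2-SVP in the gas phase, in electronic energy, between the minima at the two ends of the path.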